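A dimethylamide group and a positively charged nitrogen sit on one negatively charged carbon, and an allyl group is attached to that same nitrogen: `CN(C)[C:2](=O)[CH-:9][N+:8](C)(C)[CH2:6][CH:4]=[CH2:3]>>CN(C)[C:2](=O)[C@H:9]([CH2:3][CH:4]=[CH2:6])[N:8](C)C`.

As drawn, from left to right, this step is a [2,3]-sigmatropic rearrangement of an allylic sulfonium or ammonium ylide.

What sits at each reacting atom in the reactant? C9 carries the formal negative charge and bears one hydrogen, N8 and C2, the carbonyl carbon of the dimethylamide group. C2 also bears the carbonyl oxygen and the amide nitrogen with its two methyl groups. N8 carries the formal positive charge and bears two methyl groups, C9 and C6. C6 is a methylene joined to C4, and C4 bears one hydrogen and a double bond to C3, the methylene end of the allyl group.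

How are the reacting atoms connected? They form an open chain that runs from C9 through N8, C6 and C4 to C3.

Which bonds are made and lost? One bond forms and one breaks. C3-C9 forms, joining the two ends of that chain. C6-N8 breaks in the same step.

What becomes of the double bond? C3-C4 drops to a single bond. C4-C6 rises to a double bond.

What is new in the product, `[CH2:6]=[CH:4][CH2:3][C@@H:9]([C:2](=O)N(C)C)[N:8](C)C`? It carries no formal charge. C9 bears four different groups, C3 among them, and is drawn as a stereocentre. N8 is a neutral amine nitrogen with C9 and two methyl groups. C6 is now the methylene end of the double bond.

Both barriers count from the reactant at its lowest located minimum, at B3LYP-D3(BJ)/def2-SVP in the gas phase, with geometries and harmonic frequencies of that level; in this class one molecule passes through the saddle point. Vibrations keep half a quantum each even at absolute zero: the zero-point energy; its change on the way to the saddle point goes into the barrier.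

In electronic energy 5.2 kcal/mol, with zero-point energy 4.0 kcal/mol: this reaction's correction comes to -1.2 kcal/mol. 31 reactions counted for the class: a median correction of -0.8 kcal/mol, four in five between -1.2 kcal/mol and -0.5 kcal/mol. A margin of 0.4 kcal/mol around the electronic barrier less 0.8 kcal/mol took in at least four in five of these reactions: keep it for a further reaction. 5.2 kcal/mol less 0.8 kcal/mol leaves 4.4 kcal/mol; computed: 4.0 kcal/mol; the gap, 0.4 kcal/mol, lies inside the margin.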